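`CC(C)/[CH:4]=[S+:7]/[O-:9].CCOC[C:8]#[CH:1]`

A ring of five atoms, C4, S7, O9, C8 and C1, is where the bonds change at the saddle point of this step: `CC(C)/[CH:4]=[S+:7]/[O-:9].CCOC[C:8]#[CH:1]>>CCOC[C:8]1=[CH:1][C@H:4](C(C)C)[S:7][O:9]1`.

The sulfine `CC(C)/[CH:4]=[S+:7]/[O-:9]` carries its isopropyl group on C4, and S7 stands between C4 and O9. The alkyne `[CH:1]#[C:8]COCC` ends in C1, which bears a hydrogen, while C8 bears the ethoxymethyl group. Two bonds form: C4-C1 is the new bond from the sulfine carbon to C1, and O9-C8 is the new bond from the oxygen to the carbon bearing that group. C4-S7 drops to a single bond. In the product `CCOC[C:8]1=[CH:1][C@H:4](C(C)C)[S:7][O:9]1`, C1-C8 is a double bond.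

The step drawn here, read from left to right, is a 1,3-dipolar cycloaddition of a sulfine (a thiocarbonyl oxide) to an alkyne. This sulfine has two forms, and this step starts from the one with the larger group on carbon across from the oxygen; its barrier and reaction energy count from that form alone.

The saddle point and the minima on both sides were optimised at B3LYP-D3(BJ)/def2-SVP. Two further levels, B3LYP/6-31G(d) and PBE0-D3(BJ)/def2-SVP, are single points on those same structures.

How high is the barrier at each of these levels? Here the level is B3LYP-D3(BJ)/def2-SVP in the gas phase, energies are told in electronic energy and a barrier is measured from the separated molecules, save where something else is named. The optimised structures give the step an 8.5 kcal/mol barrier at B3LYP-D3(BJ)/def2-SVP in the gas phase, in electronic energy, above the separated molecules. With the first single point, the calculation arrives at a 15.7 kcal/mol barrier at B3LYP/6-31G(d)//B3LYP-D3(BJ)/def2-SVP in the gas phase, in electronic energy, above the separated molecules. The second single point comes out with a 7.9 kcal/mol barrier at PBE0-D3(BJ)/def2-SVP//B3LYP-D3(BJ)/def2-SVP in the gas phase, in electronic energy, above the separated molecules.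

What energy separates the two sides of the step? From the level of the geometry comes a -69.0 kcal/mol reaction energy at B3LYP-D3(BJ)/def2-SVP in the gas phase, in electronic energy, between the separate, relaxed molecules of the two sides. The first single point yields a -58.7 kcal/mol reaction energy at B3LYP/6-31G(d)//B3LYP-D3(BJ)/def2-SVP in the gas phase, in electronic energy, between the separate, relaxed molecules of the two sides. The second brings a -76.5 kcal/mol reaction energy at PBE0-D3(BJ)/def2-SVP//B3LYP-D3(BJ)/def2-SVP in the gas phase, in electronic energy, between the separate, relaxed molecules of the two sides.

How far does each single-point barrier stand from the value at the level of the geometry? Beginning with the first single point, going from B3LYP-D3(BJ)/def2-SVP to B3LYP/6-31G(d)//B3LYP-D3(BJ)/def2-SVP, in electronic energy in the gas phase, raises the barrier, counted from the separated molecules, by 7.2 kcal/mol. For the second single point, going from B3LYP-D3(BJ)/def2-SVP to PBE0-D3(BJ)/def2-SVP//B3LYP-D3(BJ)/def2-SVP, in electronic energy in the gas phase, moves the barrier, counted from the separated molecules, by 0.6 kcal/mol: the two values count as about the same. Outside that comparison, ωB97M-V/def2-TZVP, which benchmarks usually find more accurate, gives this step a barrier of 19.1 kcal/mol on the same geometries. For steps of this kind ωB97M-V/def2-TZVP puts the reaction energy about 12 kcal/mol higher than B3LYP-D3(BJ)/def2-SVP does, which would make it about -57 kcal/mol for this step.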